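The hydrogen member: `C/[N:8]=[CH:9]/[O:2][CH:7]=O>>C[N:8]([CH:9]=[O:2])[CH:7]=O`. The pentafluorophenyl member: `C/[N:8]=[CH:9]/[O:2][C:7](=O)c1c(F)c(F)c(F)c(F)c1F>>C[N:8]([CH:9]=[O:2])[C:7](=O)c1c(F)c(F)c(F)c(F)c1F`. Each of the two reactions drawn here, read from left to right, is a Mumm rearrangement.

The single change between the two structures is the group on C7: a hydrogen atom in the hydrogen member, a pentafluorophenyl group in the pentafluorophenyl member. That group is a six-membered carbon ring with fluorine on five of its atoms; the sixth ring carbon is the point of attachment. The rest of the two reactants is the same. A methyl group stands on N8, N8 is doubly bonded to C9, and C9 carries one hydrogen atom and is singly bonded to O2. O2 is bonded to C7, the carbon of an acyl group with a carbon-oxygen double bond of its own. Each reactant is an isoimide, with a formyl group on O2 in the hydrogen member and a pentafluorobenzoyl group on O2 in the pentafluorophenyl member. In both members the N8-C7 bond forms and the O2-C7 bond breaks, so the acyl group passes from oxygen to nitrogen. C9-O2 rises to a double bond, and C9-N8 drops to a single bond. The varied group is attached directly to C7, the atom at which both the forming and the breaking bond end. Each product is an imide, in which N8 bears the methyl group, the formyl group made up of C9 and O2, and the acyl group containing C7. The hydrogen member gives two formyl groups on N8; the pentafluorophenyl member gives one formyl group and one pentafluorobenzoyl group on N8.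

Both members' barriers are counted from the reactant at its lowest located minimum; the barriers are given in electronic energy, all of them at B3LYP-D3(BJ)/def2-SVP; which barrier is the lower is said only for gaps over 1.0 kcal/mol; one set of geometries, from the gas phase, serves both media. In the gas phase the calculation gives 22.8 kcal/mol for the hydrogen member and 21.0 kcal/mol for the pentafluorophenyl member: the pentafluorophenyl member has the lower barrier, by 1.8 kcal/mol. The barriers in a conductor-like polarizable continuum model of toluene are 21.9 kcal/mol for the hydrogen member and 20.2 kcal/mol for the pentafluorophenyl member, a gap of 1.7 kcal/mol with the pentafluorophenyl member as the lower. Set against the gas phase, the conductor-like model of toluene moves the hydrogen member's barrier by -0.9 kcal/mol and the pentafluorophenyl member's by -0.8 kcal/mol; the gap, the pentafluorophenyl member's barrier less the hydrogen member's, goes from -1.8 kcal/mol to -1.7 kcal/mol: a move of 0.1 kcal/mol. Over 136 counted pairs, made of 109 reactions of this class, 0.3 kcal/mol is the median size of a barrier's move and 0.3 kcal/mol that of a gap's; eight of ten gaps move by 0.5 kcal/mol or less; among the 70 pairs with a called gap in the gas phase the order is the same in the conductor-like model of toluene for 61, the other way round for none and too close to call for 9; the count takes in this pair too. With a further pair of the class in view, the gap in the conductor-like model of toluene is estimated as the gap in the gas phase, plus or minus 0.5 kcal/mol in eight cases of ten; the barriers themselves move no further in this class: 0.3 kcal/mol in the median against 0.3 kcal/mol; these numbers are on the change of medium alone, not on how true the continuum model is. This pair's gap moves by 0.1 kcal/mol, within the allowance of 0.5 kcal/mol; the order of the two holds, with the pentafluorophenyl member the lower in the gas phase as in the conductor-like model of toluene.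

How often such an estimate holds was counted on some computed cases of the class; for further cases it may hold less often.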